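Groups first, as drawn. In the alkyne `FC(F)(F)OC[C:3]#[CH:6]`, C3 carries a methylene that bears a trifluoromethoxy group, and the terminal C6 carries one hydrogen. In the nitrile ylide `[CH:4]#[N+:9][CH2-:8]`, C4 carries one hydrogen and is triple-bonded to N9, which has the formal positive charge; C8 is the methylene end, singly bonded to N9, with the formal negative charge. The whole step as drawn: `[CH:4]#[N+:9][CH2-:8].FC(F)(F)OC[C:3]#[CH:6]>>FC(F)(F)OC[C:3]1=[CH:6][CH:4]=[N:9][CH2:8]1`. As drawn, from left to right, this step is a 1,3-dipolar cycloaddition of a nitrile ylide to an alkyne. Two bonds form. C4-C6 joins the hydrogen-bearing end of the ylide to the terminal alkyne carbon, and C8-C3 joins the methylene end to the alkyne carbon with the side chain. New in the product is a five-membered ring with one nitrogen, neutral as drawn. In it, C6-C3 is a double bond, C4 is double-bonded to N9, and C8 is a ring methylene between N9 and C3, with C3 bearing the side chain.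

Gas phase, electronic energies, barriers from the separated molecules; the geometries come from B3LYP-D3(BJ)/def2-SVP. -0.2 kcal/mol: by so much this step's barrier moves from M06-2X/def2-TZVP, 6.6 kcal/mol, to ωB97M-V/def2-TZVP, 6.4 kcal/mol. The class's own record, 143 steps computed alike: a median move of -0.4 kcal/mol, eight of ten from -0.7 kcal/mol to 0.0 kcal/mol: this step lies inside that span. The class's median move is small, -0.4 kcal/mol, so it is the allowance that counts; for a next step of this class computed alike, add the class's median to its barrier at M06-2X/def2-TZVP and allow 0.4 kcal/mol either way for the barrier at ωB97M-V/def2-TZVP: eight of ten or more of the counted steps lay inside. This step's own barriers, 6.6 kcal/mol at M06-2X/def2-TZVP and 6.4 kcal/mol at ωB97M-V/def2-TZVP, differ by 0.2 kcal/mol; the sum with the median, 6.2 kcal/mol, is 0.2 kcal/mol off, within the allowance. The 143 steps counted include this step.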